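In `[H]/N=[C:9](/[O:8]C)[CH:7](C)[C:6]#N>>C[CH:7]=[C:9]=N.C[O:8][C:6]#N` the bonds to settle are O8-C6, which has to form, and C7-C6 and C9-O8, which have to break. In this step, as in every member of its class, a carbon-oxygen bond forms, a carbon-carbon bond breaks, a carbon-oxygen bond breaks and a carbon-carbon single bond becomes a double bond; the members are steps that start from one molecule, all from two public data sets and recomputed here. For the class it counts which bonds change and which of them share an atom, nothing else in the molecule; no member has more than 10 non-hydrogen atoms.

Start with what is drawn. The reactant `[H]/N=[C:9](/[O:8]C)[CH:7](C)[C:6]#N` is a single open-chain molecule, a methyl imidate that carries a cyano group on the carbon next to the imidate carbon. C9 is the imidate carbon: it has a double bond to a nitrogen bearing one hydrogen, a single bond to O8 and a single bond to C7. O8 bears a methyl group. C7 is a saturated carbon bearing one hydrogen, a methyl group and C6. C6 is the cyano carbon, triple-bonded to its nitrogen. The two atoms that have to meet, O8 and C6, stand on neighbouring carbons: O8 on C9, C6 on C7. At the saddle point the reacting atoms O8, C9, C7 and C6 form a ring of four atoms.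

One molecule goes in and two come out. In methyl cyanate, `C[O:8][C:6]#N`, C6 now bears O8 in place of C7. In the ketenimine `C[CH:7]=[C:9]=N`, C7-C9 rises to a double bond, and C9 now has double bonds on both sides, to C7 and to the nitrogen.

Both barriers count from the minimum at the reactant end of the path, at B3LYP-D3(BJ)/def2-SVP, with geometries and harmonic frequencies of that level, as an ideal gas at 298.15 K and 1 atm; in this class one molecule passes through the saddle point. Three terms lead from the electronic barrier to the free energy of activation: zero-point energy, thermal enthalpy, and minus the temperature times the entropy, each as a change. This step's barrier is 85.5 kcal/mol in electronic energy and 81.6 kcal/mol in free energy: a correction of -3.9 kcal/mol. Taken alone the entropy term amounts to -0.3 kcal/mol; with one molecule, translation is kept and rotation nearly so, and what changes is vibration. 325 of this class's steps give a median correction of -2.8 kcal/mol; their middle four fifths span -4.6 kcal/mol to -1.5 kcal/mol; the step told here lies inside that range. An estimate for a further step of the class: its electronic barrier with 2.8 kcal/mol taken off, give or take 1.8 kcal/mol; at least four counted steps in five bear that out. Checked on this step itself: 82.7 kcal/mol from the rule, 81.6 kcal/mol from the calculation, a distance of 1.1 kcal/mol, inside the margin.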